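Read from the drawn reaction, `CO/[CH:9]=[CH:7]/[CH:3]=[CH:6]/C.FC(F)C[CH:1]=[O:8]>>CO[C@H:9]1[CH:7]=[CH:3][C@@H:6](C)[C@H:1](CC(F)F)[O:8]1`, the methoxy member joins a diene chain to an aldehyde. The diene end C6 carries a methyl group, the other diene end C9 carries the methoxy oxygen, and the aldehyde carbon C1 carries a methylene group capped by a difluoromethyl end. The new bonds are C6-C1 and C9-O8, and both ends of the diene are thereby tied to the carbonyl of the aldehyde. C1-O8 drops to a single bond, C6-C3 and C7-C9 each drop to a single bond, and C3-C7 rises to a double bond. A six-membered ring closes, and in the product C9 carries two oxygens, its own substituent oxygen and O8.

The second member alters one thing. The aldehyde `O=CCC(F)F` stays, and the diene `C/[CH:6]=[CH:3]/[CH:7]=[CH:9]/OC` gives way to `C/[CH:6]=[CH:3]/[CH:7]=[CH:9]/OC(C)=O`, where an acetoxy group stands on C9 in place of the methoxy group. The varied group thus sits on an atom of a new bond, joined to it through its own oxygen, and the acetoxy carbonyl is bonded to that oxygen.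

What should such a change do? The forecaster thought that C9 would carry partial positive character that its oxygen would have to stabilize. The forecaster reasoned that the methoxy oxygen would push its lone pairs into the diene. It argued that the acetoxy oxygen would share its lone pair with the ester carbonyl. The forecaster expected this sharing to leave the acetoxy diene a weaker donor. The forecaster concluded that the methoxy member would have the lower barrier, and it guessed a figure for the gap.

Unless something else is named, barriers are counted from the separated molecules and given in electronic energy, in the gas phase, at ωB97M-V/def2-TZVP//B3LYP-D3(BJ)/def2-SVP. The blind forecast that the methoxy member would have the lower barrier holds: the barrier in electronic energy above the separated molecules at ωB97M-V/def2-TZVP//B3LYP-D3(BJ)/def2-SVP in the gas phase for the acetoxy member, 20.6 kcal/mol, is higher than that for the methoxy member, 18.6 kcal/mol. As to the size of the difference, the blind forecast of 3.0 kcal/mol for the gap by which the methoxy member would lie below the other, both barriers taken in electronic energy above the separated molecules at ωB97M-V/def2-TZVP//B3LYP-D3(BJ)/def2-SVP in the gas phase, came out 1.0 kcal/mol too large, which counts as a hit. From one member to the other, the barrier in electronic energy above the separated molecules at ωB97M-V/def2-TZVP//B3LYP-D3(BJ)/def2-SVP in the gas phase of the acetoxy member lies 2.0 kcal/mol above that of the methoxy member.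

What do the two transition states look like? Both are exo, with the reacting atoms in a ring of six atoms. The varied group stands on C9. The bond to ask about next is C9-O8, the one that closes on that atom. In the optimised structures, C9-O8 at the transition state of the methoxy member, 2.10 Å, is longer than that bond at the transition state of the acetoxy member, 2.02 Å. The other new bond lies at the opposite end of the diene. At that end, C6-C1 at the transition state of the methoxy member, 2.01 Å, is shorter than that bond at the transition state of the acetoxy member, 2.09 Å.

By bond order is meant the Wiberg bond order in the IAO basis, at B3LYP-D3(BJ)/def2-SVP. How far have the two forming bonds come on that measure? The mean share of their change in bond order that the two forming bonds have made at the transition state of the methoxy member, 40%, and that at the transition state of the acetoxy member, 40%, are about the same. How evenly do they share the change? The synchronicity at the transition state of the methoxy member, 0.71, is smaller than that at the transition state of the acetoxy member, 0.85. At the transition state of the methoxy member, C6-C1 is further along than C9-O8. The transition state is early in both members.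

As for where the step ends, the reaction energy in electronic energy between the separate, relaxed molecules of the two sides at ωB97M-V/def2-TZVP//B3LYP-D3(BJ)/def2-SVP in the gas phase for the methoxy member, -33.0 kcal/mol, is higher than that for the acetoxy member, -34.9 kcal/mol. For comparison, the barrier in electronic energy above the separated molecules at B3LYP-D3(BJ)/def2-SVP in the gas phase for the methoxy member, 12.2 kcal/mol, is lower than that for the acetoxy member, 15.9 kcal/mol.

Does the C9-O8 distance at the transition state go along with the barrier in this pair?

In this pair the lower barrier in electronic energy above the separated molecules at ωB97M-V/def2-TZVP//B3LYP-D3(BJ)/def2-SVP in the gas phase goes with the longer C9-O8 distance at the transition state.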